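Which bonds have to be made and broken in this reaction, `c1coc(-[c:6]2[n:8][n:11][cH:10][n:1][n:5]2)n1.[CH:3]#[CH:7]>>c1coc([C@@:6]23[N:8]=[N:11][C@@H:10]([N:1]=[N:5]2)[CH:3]=[CH:7]3)n1`?

As drawn, from left to right, this step is a Diels-Alder reaction of an azine with an alkyne. Two bonds have to be made, C10-C3 and C6-C7, and no bond breaks outright. Let us take the molecules one at a time. The azine is a six-membered ring of two carbons and four nitrogens, running C6, N8, N11, C10, N1, N5. C6 carries an oxazole ring, attached through the carbon that lies between the oxazole's oxygen and nitrogen, and C10 carries a hydrogen. The alkyne is the bare two-carbon molecule, with one hydrogen on C3 and one on C7. The new bonds reach C6 and C10, which stand opposite each other in the ring. Within that ring, C10-N1, C10-N11, N5-C6 and N8-C6 each drop to a single bond, while N1-N5 and N11-N8 each rise to a double bond. C3-C7, a triple bond in the alkyne, is a double bond in the product. The product is a bicycle with C6 and C10 as its bridgeheads, linked by three two-atom bridges: C6 now bears the oxazole ring and C10 its hydrogen, each beside two nitrogens and one carbon of the former alkyne.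

In the steps of this class two molecules meet at the saddle point; either barrier is a height above the separated molecules; energies, harmonic frequencies and geometries are from B3LYP-D3(BJ)/def2-SVP, each gas ideal, 1 atm, 298.15 K. To reach a free energy of activation the electronic barrier is corrected for zero-point energy, for thermal enthalpy and, through minus the temperature times its change, for entropy. In electronic energy the barrier is 12.8 kcal/mol, in free energy 23.8 kcal/mol: this step's correction comes to +11.0 kcal/mol. The entropy term alone comes to +10.9 kcal/mol: at the saddle point two molecules move as one unit, and free motion has turned into vibration. Among 182 steps of this class the correction runs from +12.5 kcal/mol to +16.4 kcal/mol in four cases of five, with +14.5 kcal/mol as its median; the step told here lies under that range. Expect a further step's barrier in free energy to be its electronic barrier plus 14.5 kcal/mol, with a margin of 2.0 kcal/mol, as in at least four of five counted steps of the class. For this step the sum is 27.3 kcal/mol, the computed barrier 23.8 kcal/mol: a gap of 3.5 kcal/mol, outside the margin.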